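What the forecaster could see were the structures, the bonds that change, the level, the medium and what was asked. It could see no number of the calculation: no energy, no length, no bond order. The step is drawn as `[CH2:2]=[O+:5][O-:8].CN(C)C(=O)[C:6](C)=[CH2:3]>>CN(C)C(=O)[C@:6]1(C)[O:8][O:5][CH2:2][CH2:3]1`. As drawn, from left to right, this step is a 1,3-dipolar cycloaddition of a carbonyl oxide to an alkene. Partner A is `[CH2:2]=[O+:5][O-:8]`, which bears C2, O5 and O8, and partner B is `[CH2:3]=[C:6](C)C(=O)N(C)C`, which bears C3 and C6. Two bonds form, C2-C3 and O8-C6. The product as drawn holds a five-membered ring. C6 carries a methyl group and the dimethylcarbamoyl group, and C3 is a methylene end.

The forecaster mistook C2 for the nucleophilic end of the dipole and O8 for its electrophilic end, whereas in a carbonyl oxide the terminal oxygen is the nucleophilic end and the carbon the electrophilic one. It thought that the amide group would pull electron density out of C3 and make that atom the natural target for the supposedly nucleophilic C2. It reasoned that the methyl group on C6 would make the approach of O8 less favourable. The forecaster expected C2-C3 to be the shorter of the two forming bonds at the transition state. For the height of the barrier, the forecaster thought that the frontier-orbital gap of the carbonyl oxide would be small and that the electron-poor alkene would lower it further. It reasoned that the methyl group and the amide would partly offset that effect. The forecaster concluded that the barrier above the complex of the two partners should come from this balance. The forecaster argued that weak pi bonds would be traded for two sigma bonds, and it expected a strongly exothermic step. It concluded that the transition state should lie early, with both forming bonds still long.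

The forming bonds are the first matter to examine in the calculation. Its saddle point has a C2-C3 distance of 2.47 Å at the transition state. The forecast of 2.20 Å for C2-C3 was 0.27 Å too short. Across the other forming bond, the optimised structure has an O8-C6 distance of 2.52 Å. The forecast of 2.50 Å for O8-C6 was 0.02 Å too short, which counts as a hit. The product end of the path offers the scale for these distances, with a C2-C3 distance of 1.54 Å at the product end of the path and an O8-C6 distance of 1.43 Å.

Distances alone leave open how far the electrons have reorganised. For that question, by bond order is meant the Wiberg bond order in the IAO basis, by charge the IAO charge, at B3LYP-D3(BJ)/def2-SVP. The saddle point has a C2-C3 bond order of 0.19 at the transition state and an O8-C6 bond order of 0.12. Of the bonds that give up order along the path, the same structure has a C2-O5 bond order of 1.47 and a C3-C6 bond order of 1.71. The two forming bonds have made 16% of their change in bond order on average. The blind forecast that the transition state would be early holds: the saddle point is early.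

The next question concerns the relation between the partners. Among the frontier orbitals of the separate molecules, the gap from the HOMO of partner B to the LUMO of partner A at B3LYP-D3(BJ)/def2-SVP, 4.0 eV, is smaller than the gap from the HOMO of partner A to the LUMO of partner B at B3LYP-D3(BJ)/def2-SVP, 6.2 eV. On the flow of charge, partner B has given up 0.03 e of charge at the transition state, and partner A has taken up 0.03 e of charge at the transition state.

Energies enter the discussion at this point, and energies are given in electronic energy at ωB97X-D/def2-TZVP//B3LYP-D3(BJ)/def2-SVP in the gas phase, unless something else is named, and a barrier is counted from the complex of the two partners. Reaching the saddle geometry costs each partner some deformation, and the electronic distortion energy of partner B at B3LYP-D3(BJ)/def2-SVP in the gas phase, 5.1 kcal/mol, is larger than that of partner A, 2.7 kcal/mol. Set against that cost, the calculation has an electronic interaction energy of -13.6 kcal/mol between the two distorted partners at the transition state at B3LYP-D3(BJ)/def2-SVP in the gas phase. Over the whole step, the path has a -59.4 kcal/mol reaction energy in electronic energy between the minima at the two ends of the path at ωB97X-D/def2-TZVP//B3LYP-D3(BJ)/def2-SVP in the gas phase. For the height of the saddle point itself, the computed value is a barrier of 8.8 kcal/mol in electronic energy above the complex of the two partners at ωB97X-D/def2-TZVP//B3LYP-D3(BJ)/def2-SVP in the gas phase. The blind forecast of 9.0 kcal/mol for the barrier in electronic energy above the complex of the two partners at ωB97X-D/def2-TZVP//B3LYP-D3(BJ)/def2-SVP in the gas phase was 0.2 kcal/mol too high, which counts as a hit.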